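`[cH:1]1[c:9](-[c:6]2[c:3](C(F)([F:10])F)nn3[c:7]2[nH:4]c(C(F)(F)F)cc3=O)[c:8]2c([nH]1)ccc[cH:2]2`
`[c:12]12c(ccc[cH:16]2)cc[cH:22][c:18]1-[c:15]1[c:17]([C:20]([F:14])(F)[F:19])nn2[c:21]1[nH:13]c(cc2=O)C(F)(F)F`

The moving part comes first. I look at C6-C9 in `[cH:1]1[c:9](-[c:6]2[c:3](C(F)([F:10])F)nn3[c:7]2[nH:4]c(C(F)(F)F)cc3=O)[c:8]2c([nH]1)ccc[cH:2]2`, compound P. Then I look at C15-C18 in `[c:12]12c(ccc[cH:16]2)cc[cH:22][c:18]1-[c:15]1[c:17]([C:20]([F:14])(F)[F:19])nn2[c:21]1[nH:13]c(cc2=O)C(F)(F)F`, compound Q. Each shows a rotation around the bond between two aromatic rings, through the plane. I take all my numbers from one place. The neural network potential OrbMol v2 yielded geometries and energies.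

What is alike? On one side of each bond I see the same fused ring pair. Its outer ring carries a lactam carbonyl, a ring nitrogen with a hydrogen, and a trifluoromethyl group. Its inner ring holds a pair of adjacent nitrogens. What differs? The other side of the bond. Compound P puts an indole there, attached through its pyrrole ring. That ring keeps its own nitrogen with a hydrogen. Compound Q puts a naphthalene there, built from carbon alone.

I start with compound P. Of the four atoms beside the axis of compound P, C7 belongs to a fused ring, C3 bears a trifluoromethyl group, C8 belongs to a fused ring and C1 bears a hydrogen. I bring the indole round toward the plane of the other rings, and I ask what meets what. In the flat form of compound P C7 lines up with C1, and C3 with C8. I track H4 on the nitrogen bonded to C7. I track H2 on the benzene carbon bonded to C8. I also track the fluorines on the group at C3. Now I want the energy. Counting starts at the first minimum, with gas-phase electronic energy. I find a climb of 13.9 kcal/mol to the saddle point for compound P. One starting conformer of each molecule was followed. The end of compound P lies at 0.1 kcal/mol against the start, which counts as level. I follow the path through the plane and out again. At the start the twist of one ring against the other of compound P is about 50°, at the saddle point 4°, at the end about 50°. At the saddle point the torsion angle C7-C6-C9-C8 of compound P comes to -175°. Now the contacts. At the transition state, where C7 of compound P meets C1, H4···H1 is down to 1.73 Å. Where C3 of compound P passes C8, the nearest approach is F10···H2 at 2.12 Å. The bond and an angle answer too. C6-C9 of compound P goes from 1.46 Å at the start to 1.48 Å at the transition state and to 1.46 Å at the end. At the transition state the angle C6-C9-C8 of compound P comes to 133°; it is 125° at the start and 126° at the end. The potential was fitted to ωB97M-V with def2-TZVPD.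

Now compound Q, with the same questions. Next to the axis of compound Q, C17 bears a trifluoromethyl group, C21 belongs to a fused ring, C22 bears a hydrogen and C12 belongs to a fused ring. In the flat form of compound Q C21 lines up with C22, and C17 with C12. I track H13 on the nitrogen bonded to C21. I track H16 on the ring carbon bonded to C12, in the second ring of the naphthalene. I read a saddle point 23.5 kcal/mol above the start for compound Q. End minus start of compound Q is 0.1 kcal/mol, too little to call one the lower. At the start the angle between the two ring planes of compound Q is about 65°, at the transition state 6°, at the end about 65°. The torsion angle C21-C15-C18-C12 of compound Q measures 171° at the transition state. I check the contacts again. Where C21 of compound Q passes C22, H13···H22 closes to 1.73 Å at the transition state. Where C17 of compound Q passes C12, the nearest approach is F19···H16 at 2.03 Å. At the saddle point C15-C18 of compound Q comes to 1.50 Å; it is 1.48 Å at the start and 1.48 Å at the end. At the saddle point the angle C17-C15-C18 of compound Q comes to 137°; it is 133° at the start and 133° at the end. C17-C20 of compound Q turns as well on the way. The torsion C15-C17-C20-F14 of compound Q measures 157° at the transition state.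

I have both paths in hand. A single way over the top was located in each molecule, and more may exist. Now I set the climbs side by side. Compound Q has the higher barrier, 9.6 kcal/mol above that of compound P. I look at the drawings again: an indole on one, a naphthalene on the other. These molecules differ in more than the groups next to the axis.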